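Start with the groups on the reacting atoms, in the step as drawn: `C[C:3]#[N+:1][C-:4](c1ccco1)[CH:8]=[CH2:2]>>C[C:3]1=[N:1][C:4](c2ccco2)=[CH:8][CH2:2]1`. As drawn, from left to right, this step is a 1,5-electrocyclisation of a C-vinyl nitrile ylide. What sits on the left? The reactant, `[CH2:2]=[CH:8][C-:4]([N+:1]#[C:3]C)c1ccco1`, is an open chain with two formal charges. C3 carries a methyl group and is tied to N1 by a triple bond. N1 bears the positive charge, and C4 the negative one. What else is on C4? You find a furan ring there, attached through the carbon next to its oxygen, and the vinyl group, whose inner carbon is C8 and whose outer carbon, C2, is a methylene end. And on the right? The product, `C[C:3]1=[N:1][C:4](c2ccco2)=[CH:8][CH2:2]1`, is a ring of five atoms with no formal charge: C3, N1, C4, C8 and C2. Which bond is new? C3-C2 forms, joining the carbon with the methyl group to the methylene end. Which bonds are gone? You will find no link between two atoms broken in the drawing. What you do find are new bond orders. C8-C2 drops to a single bond, and C4-C8 rises to a double bond. C3-N1 is drawn triple on the left and double on the right. The geometries, the harmonic frequencies and the energies all come from one level, B3LYP-D3(BJ)/def2-SVP in the gas phase; the class is one in which one molecule becomes another; the two reaction energies told here are taken between the reactant and the product, each at its lowest located minimum, as the product side's energy less the reactant side's; 298.15 K, every species an ideal gas at 1 atm. This step's reaction energy is -43.3 kcal/mol in electronic energy and -39.7 kcal/mol in free energy: a correction of +3.6 kcal/mol. Of this correction +0.9 kcal/mol is zero-point energy and thermal enthalpy and +2.7 kcal/mol the entropy term. Taking every class together, over 14,077 computed steps in which one molecule becomes another, none larger than 26 non-hydrogen atoms, the median correction is 0.0 kcal/mol, four in five from -1.7 kcal/mol to +2.8 kcal/mol; for any such step of a class not counted here the electronic reaction energy stands as the estimate; margin 2.8 kcal/mol. In this one class 99 steps are counted: median correction +3.4 kcal/mol, four fifths of them between +2.6 kcal/mol and +4.0 kcal/mol; this step's own correction lies inside that range. The class's rule gives a further step's reaction energy in free energy as its electronic reaction energy plus 3.4 kcal/mol, give or take 0.8 kcal/mol, as far as that range reaches from the median; neither margin says how accurate a reaction energy is at this level: each measures the spread of the correction. Here the rule by the count of molecules leaves -43.3 kcal/mol as it stands, and the calculation gives -39.7 kcal/mol: a gap of 3.6 kcal/mol, outside that rule's margin of 2.8 kcal/mol. By the class's median, -43.3 kcal/mol plus 3.4 kcal/mol, the estimate for this step is -39.9 kcal/mol: a gap of 0.2 kcal/mol to the computed -39.7 kcal/mol, inside the class's margin of 0.8 kcal/mol; of the two the class's rule lands nearer. B3LYP-D3(BJ)/def2-SVP puts this step's electronic reaction energy too high: on the same geometries ωB97M-V/def2-TZVP gives -52.6 kcal/mol.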